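Before any energy, what does the drawing itself settle? The methoxy member is `c1ccc([C:7]#[N+:1][S-:6])cc1.CO[C:2](C)=[CH2:8]>>CO[C@:2]1(C)[C:7](c2ccccc2)=[N:1][S:6][CH2:8]1`, and the cyanomethyl member is `c1ccc([C:7]#[N+:1][S-:6])cc1.C[C:2](CC#N)=[CH2:8]>>C[C@:2]1(CC#N)[C:7](c2ccccc2)=[N:1][S:6][CH2:8]1`. Both start from the same nitrile sulfide, `[S-:6][N+:1]#[C:7]c1ccccc1`, and both alkenes end in a terminal methylene, C8. The other alkene carbon, C2, carries a methyl group in both members, and the remaining group on it is the one change. In the methoxy member an oxygen stands directly on C2. In the cyanomethyl member a methylene stands on C2, and the cyano group hangs on that methylene. The new bonds are C7-C2 and S6-C8, so the varied group sits on an atom that gains a bond. Each product holds a five-membered ring.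

What should that one change do to the barrier? The forecaster pictured positive character building at C2 in the transition state. It expected the methoxy group to donate into that centre and to raise the alkene's occupied frontier orbital. The forecaster judged the unconjugated cyanomethyl arm to be weakly withdrawing and unable to stabilise positive character at C2. The forecaster concluded that the methoxy member would have the lower barrier, and it guessed a size for the gap.

Energies are given in electronic energy at ωB97M-V/def2-TZVP//B3LYP-D3(BJ)/def2-SVP in the gas phase and a barrier is counted from the separated molecules, unless something else is named. On the order of the two barriers, the blind forecast that the methoxy member would have the lower barrier does not hold: the barrier in electronic energy above the separated molecules at ωB97M-V/def2-TZVP//B3LYP-D3(BJ)/def2-SVP in the gas phase for the cyanomethyl member, 11.4 kcal/mol, is lower than that for the methoxy member, 16.6 kcal/mol. Turning to the size of the gap: the blind forecast of 2.5 kcal/mol for the gap by which the methoxy member would lie below the other, both barriers taken in electronic energy above the separated molecules at ωB97M-V/def2-TZVP//B3LYP-D3(BJ)/def2-SVP in the gas phase, came out 7.7 kcal/mol too large. Stated from one member to the other, the barrier in electronic energy above the separated molecules at ωB97M-V/def2-TZVP//B3LYP-D3(BJ)/def2-SVP in the gas phase of the cyanomethyl member lies 5.2 kcal/mol below that of the methoxy member.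

A barrier says nothing by itself about the structure at its top, so what has to be known next is the geometry of each transition state. The varied group stands on C2. The bond to ask about now is C7-C2. C7-C2 at the transition state of the methoxy member, 2.24 Å, is shorter than that bond at the transition state of the cyanomethyl member, 2.29 Å. And S6-C8, out on the methylene end? The optimised structures have S6-C8 at 2.60 Å at the transition state of the methoxy member and S6-C8 at 2.57 Å at the transition state of the cyanomethyl member.

Lengths leave open how far each bond has travelled on its way to the product. Bond orders are Wiberg bond orders in the IAO basis, at B3LYP-D3(BJ)/def2-SVP. The two members are about the same in the share of its change in bond order that C7-C2 has made and the share of its change in bond order that S6-C8 has made, all at the transition state. The transition state is early in both members.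

Where does the step end once both bonds are made? The reaction energy in electronic energy between the separate, relaxed molecules of the two sides at ωB97M-V/def2-TZVP//B3LYP-D3(BJ)/def2-SVP in the gas phase for the methoxy member, -45.3 kcal/mol, is higher than that for the cyanomethyl member, -48.0 kcal/mol.

One question remains for a sceptic: how far does the difference between the barriers hang on the method? The barrier in electronic energy above the separated molecules at B3LYP-D3(BJ)/def2-SVP in the gas phase for the cyanomethyl member, 7.2 kcal/mol, is lower than that for the methoxy member, 11.2 kcal/mol.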